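Start with the groups beside the reacting atoms in `O=[C:5]=[CH2:7].CC(C)(C(F)(F)F)[C:9]#[CH:6]>>CC(C)(C(F)(F)F)[C:9]1=[CH:6][CH2:7][C:5]1=O`: C9 carries a carbon that bears two methyl groups and a trifluoromethyl group, C6 carries one hydrogen, C7 carries two, and C5 carries the ketene's oxygen. The step drawn here, read from left to right, is a [2+2] cycloaddition of a ketene with an alkyne to a cyclobutenone. What are you looking at on the left? One molecule is the parent ketene, `[CH2:7]=[C:5]=O`, with the methylene carbon C7 double-bonded to C5, and C5 double-bonded to oxygen. The other is `[CH:6]#[C:9]C(C)(C)C(F)(F)F`, a terminal alkyne with its triple bond between C9 and C6. And on the right? `CC(C)([C:9]1=[CH:6][CH2:7][C:5]1=O)C(F)(F)F` is one molecule with a four-membered ring of C5, C7, C6 and C9, a ring ketone at C5 and a ring double bond between C9 and C6. Which bonds are new? There are two: C7-C6 forms, joining the methylene carbon to the alkyne carbon that bears hydrogen, and C5-C9 forms, joining the ketene's central carbon to the alkyne carbon that bears the substituent. Which bonds are gone? None outright: C7-C5 drops to a single bond, and C9-C6, triple on the left, is double on the right.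

All energies are electronic energies in the gas phase; reaction energies are differences between the separate, relaxed molecules of the two sides; the geometries come from B3LYP-D3(BJ)/def2-SVP and stay the same at both levels. This step's reaction energy is -44.1 kcal/mol at B3LYP-D3(BJ)/def2-SVP and -40.5 kcal/mol at ωB97M-V/def2-TZVP: the reaction energy shifts by +3.6 kcal/mol. For this class (76 counted steps), shifts run from +0.3 kcal/mol to +3.5 kcal/mol in eight cases of ten, with a median of +2.2 kcal/mol; this step, one of those counted, lies over that span. For a further step in this class, the estimate of the reaction energy at ωB97M-V/def2-TZVP is the value at B3LYP-D3(BJ)/def2-SVP plus 2.2 kcal/mol, usually to within 1.9 kcal/mol (how far that span reaches from its median); such a margin covers the move from one level to the other and says nothing of the error left at the second. Applied to this step, the rule turns -44.1 kcal/mol into -41.9 kcal/mol (plus 2.2 kcal/mol), against -40.5 kcal/mol at ωB97M-V/def2-TZVP, 1.4 kcal/mol away, inside the margin; a step beyond the span's end nearer the median can still lie inside the margin, which is the span's longer side.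

How often such an estimate holds was counted on some computed cases of the class; for further cases it may hold less often.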